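`C[C:6]#[N+:3][S-:8].CN(c1ccccc1)[C:7]#[N:4]`

Reading the two partners as drawn, I see a methyl group on C6 of one and an amine nitrogen bearing a methyl group and a phenyl ring on C7 of the other: `C[C:6]#[N+:3][S-:8].CN(c1ccccc1)[C:7]#[N:4]>>CN(c1ccccc1)[c:7]1[s:8][n:3][c:6](C)[n:4]1`. As drawn, from left to right, this step is a 1,3-dipolar cycloaddition of a nitrile sulfide to a nitrile.

The nitrile sulfide is `C[C:6]#[N+:3][S-:8]`. Its reacting part is a chain of C6, N3 and S8. C6 carries the methyl group and is drawn with a triple bond to N3. N3 carries the formal plus charge. S8 stands at the end of the chain, carries the formal minus charge and has nothing further attached to it.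

The nitrile is `CN([C:7]#[N:4])c1ccccc1`. Its cyano group consists of C7 and N4, drawn with a triple bond between them. C7 is attached to the amine nitrogen, and N4 is the open end of the molecule. The bonds around the amine nitrogen, the two methyl groups and the phenyl ring stand outside the list of bonds that change.

Two bonds form, both between the partners. C6-N4 joins the carbon end of the nitrile sulfide to the nitrogen of the cyano group. S8-C7 joins the sulfur end to the carbon of the cyano group. Neither C6-N3 nor N4-C7 stays triple: each is a ring bond in the product. All atoms of both molecules stay in that product, `C[c:6]1[n:3][s:8][c:7](N(C)c2ccccc2)[n:4]1`, and its formal charges are gone. What is new is a five-membered thiadiazole ring of C6, N3, S8, C7 and N4. C6 now bears the methyl group and sits between N3 and N4, and C7 bears the amine nitrogen and sits between S8 and N4.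

Gas phase, electronic energies, barriers from the separated molecules; the geometries come from B3LYP-D3(BJ)/def2-SVP. +3.3 kcal/mol: by so much this step's barrier moves from B3LYP-D3(BJ)/def2-SVP, 2.5 kcal/mol, to B3LYP-D3(BJ)/def2-TZVP, 5.8 kcal/mol. Eight of ten of the 30 steps of its class computed alike show a move between +2.1 kcal/mol and +3.5 kcal/mol, with a median of +3.0 kcal/mol: this step lies inside that span. A next step of this class computed alike: its barrier at B3LYP-D3(BJ)/def2-SVP plus the class's median, give or take 0.9 kcal/mol, is what to expect at B3LYP-D3(BJ)/def2-TZVP: it held in eight of ten or more of these steps. For this step too the sum came within the allowance: 5.5 kcal/mol, 0.3 kcal/mol from its barrier at B3LYP-D3(BJ)/def2-TZVP; with nothing added the two barriers lie 3.3 kcal/mol apart; this step is itself among the 30 steps counted.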